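`[N-:7]=[N+:2]=[O:3].C[C:8]#[C:4]c1ccc(F)cc1`

Which bonds have to be made and broken between O3, C4, N7 and C8 can be read from the drawing: `[N-:7]=[N+:2]=[O:3].C[C:8]#[C:4]c1ccc(F)cc1>>C[c:8]1[n:7][n:2][o:3][c:4]1-c1ccc(F)cc1`. The step drawn here, read from left to right, is a 1,3-dipolar cycloaddition of nitrous oxide to an alkyne. Nitrous oxide is a chain of three atoms, each link drawn as a double bond: N7 at one end with the formal negative charge, N2 in the middle with the formal positive charge, and O3 at the other end. The alkyne has a carbon-carbon triple bond between C8 and C4, with a methyl group on C8 and a para-fluorophenyl group on C4. Two bonds form, O3-C4 and N7-C8. O3-N2 drops to a single bond. C4-C8 starts as the triple bond of the alkyne and ends as a bond of the new ring. That ring has five atoms, C8, N7, N2, O3 and C4, and carries no formal charges. In it, C4 bears O3 beside its para-fluorophenyl group, and C8 bears N7 beside its methyl group.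

In this class two molecules meet at the saddle point; level, geometries and harmonic frequencies: B3LYP-D3(BJ)/def2-SVP, gas phase; both barriers count from the separated molecules. To the electronic barrier is added the change in zero-point energy, the energy that a molecule's vibrations keep even at absolute zero. The correction of +0.6 kcal/mol carries this step's electronic barrier, 24.6 kcal/mol, to the barrier with zero-point energy, 25.2 kcal/mol. A median correction of +0.6 kcal/mol comes from 119 counted steps of the class; the range +0.5 kcal/mol to +0.7 kcal/mol covers four of five; the step told here lies inside that range. To estimate a further step of this class, add 0.6 kcal/mol to its electronic barrier and expect to be within 0.1 kcal/mol, as for at least four in five counted steps. Here: 24.6 kcal/mol plus 0.6 kcal/mol makes 25.2 kcal/mol, against 25.2 kcal/mol computed: 0.0 kcal/mol apart, inside the margin.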